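How much does the calculated barrier of a step like this depend on the kind of calculation, and what margin do I allow on the next one?

Begin with the groups drawn at the reacting atoms in `C[O:6][C:4][CH3:3]>>C[O:6][CH:4]=[CH2:3]`. C4 has two neighbours, both joined to it by single bonds: O6, which belongs to a methoxy group, and C3, the carbon of a methyl group. The step drawn here, read from left to right, is a 1,2-shift of hydrogen in a singlet carbene.

The reactant is methoxy(methyl)carbene, an open chain of three carbons and one oxygen. C4 is the carbene centre, and it bears no hydrogen. C3 bears three hydrogens, and the one named H3 is the one that moves; the other two stay on C3 throughout. O6 links C4 to a second methyl group, which carries no label and keeps all its bonds as drawn. C4-O6 is drawn as a single bond on both sides of the arrow.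

Both sides of the arrow hold the same atoms, and no other molecule enters the step. The drawing asks for these changes between the named atoms. H3-C3 breaks. H3-C4 forms, joining that same hydrogen to the carbene centre next door. C3-C4 rises to a double bond. The product, methyl vinyl ether, is an alkene: C3 is now a methylene end bearing two hydrogens, and C4 bears the former H3 and the methoxy group.

Barriers from the reactant at its lowest located minimum, in electronic energy, in the gas phase, on geometries optimised at B3LYP-D3(BJ)/def2-SVP. Between B3LYP-D3(BJ)/def2-SVP and ωB97M-V/def2-TZVP this step's barrier moves by +1.2 kcal/mol: from 22.1 kcal/mol to 23.3 kcal/mol. In its class, 117 steps computed alike, the same change comes to +0.8 kcal/mol in the median and to between -0.7 kcal/mol and +2.2 kcal/mol in eight of ten: this step lies inside that span. Add the class's median to a barrier at B3LYP-D3(BJ)/def2-SVP: in eight of ten or more of these steps the sum lay within 1.5 kcal/mol of the barrier at ωB97M-V/def2-TZVP; on a next step of the class allow for as much. For this step too the sum came within the allowance: 22.9 kcal/mol, 0.4 kcal/mol from its barrier at ωB97M-V/def2-TZVP; taken as it is, the barrier at B3LYP-D3(BJ)/def2-SVP misses that at ωB97M-V/def2-TZVP by 1.2 kcal/mol; this step is itself among the 117 steps counted.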